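The forecaster reasoned from the drawing of the step and nothing more: `CCOC(=O)c1cnc[c:7]([N:1]=[N+:9]=[N-:5])[n:8]1>>CCOC(=O)c1cnc[c:7]2[n:1][n:9][n:5][n:8]12`. It reasoned that the lone pair on the ring nitrogen N8 would attack the terminal azide nitrogen N5. The azide unit should bend toward N8 during that attack, and the pi electrons should redistribute so that a fused five-membered ring closes.

The step drawn here, read from left to right, is an azide-tetrazole ring closure.

What should the climb depend on? The forecaster argued that two things would set it: how available the lone pair on N8 would be, and what bending the azide would cost. It reasoned that a second ring nitrogen and the ester group would both draw electron density from N8. The forecaster expected that lone pair to be less available on that account, and the barrier should go up with it. It also expected the azide to pay an energy cost for bending before the new bond would be well formed.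

And the saddle point itself? The forecaster pictured the N8-N5 bond as forming yet still long there, with the azide already bent substantially. It judged that the forming distance would lie roughly midway between the open separation in the reactant and the finished bond. It expected the electronic reorganization to be intermediate too, and it concluded that the transition state would be central.

What kind of path does the calculation find for this closure? The path has a single stage, and its saddle point has a single imaginary frequency of 302i cm-1.

Now the new ring bond. In the closed ring the optimised structure has an N8-N5 distance of 1.35 Å at the product end of the path. The saddle point on the way there shows an N8-N5 distance of 1.93 Å at the transition state. The forecast of 2.02 Å for N8-N5 proved 0.09 Å too long, which counts as a hit.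

Charges are IAO charges and bond orders are Wiberg bond orders in the IAO basis, at B3LYP-D3(BJ)/def2-SVP. The two atoms that meet start out with -0.28 e on N8 at the reactant end of the path and -0.11 e on N5. The same atoms then carry -0.15 e on N8 at the transition state and -0.05 e on N5.

How far have the three bonds come? The calculation reports N8-N5 with a bond order of 0.49, C7-N1 with a bond order of 1.23 and N9-N5 with a bond order of 2.08. N8-N5 stands at 39% of its change in bond order. The blind forecast that the transition state would be central does not hold: the transition state is early.

Last comes the energy. Unless the sentence names something else, read every energy as electronic energy at ωB97M-V/def2-TZVP on geometries from B3LYP-D3(BJ)/def2-SVP in the gas phase and every barrier as measured from the minimum at the reactant end of the path. For the whole step the calculation finds a reaction energy that comes to 0.3 kcal/mol in electronic energy between the minima at the two ends of the path at ωB97M-V/def2-TZVP//B3LYP-D3(BJ)/def2-SVP in the gas phase. The climb on the way comes out as a barrier of 21.0 kcal/mol in electronic energy above the minimum at the reactant end of the path at ωB97M-V/def2-TZVP//B3LYP-D3(BJ)/def2-SVP in the gas phase. The blind forecast of 26.0 kcal/mol for the barrier in electronic energy above the minimum at the reactant end of the path at ωB97M-V/def2-TZVP//B3LYP-D3(BJ)/def2-SVP in the gas phase proved 5.0 kcal/mol too high.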